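The question: for the step `N#C[C:5]#[N+:9][O-:2].CS[C:3]1=[CH:8]C(=O)C=CC1=O>>CS[C@@:3]12C(=O)C=CC(=O)[C@@H:8]1[O:2][N:9]=[C:5]2C#N`, how far does the barrier differ from level to level of theory on one set of optimised structures?

Two new bonds have to be made, C5-C3 and O2-C8, and no bond breaks. C3-C8 drops to a single bond, and C5-N9, drawn triple on the left, is drawn double on the right. C5 carries the cyano group, O2 is the oxygen end of the same molecule, and C3 carries the methylthio group on the six-membered ring. The step drawn here, read from left to right, is a 1,3-dipolar cycloaddition of a nitrile oxide to an alkene. The saddle point and the minima on both sides were optimised at B3LYP-D3(BJ)/def2-SVP in gas phase, and at that saddle point the reacting atoms form a ring of five atoms. Every other level is a single point on those geometries.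

What does each of those levels do to the barrier, how high is the barrier at each, and what reaction energy belongs to each? For all that comes next, energies are given in electronic energy at B3LYP-D3(BJ)/def2-SVP in the gas phase and a barrier is counted from the separated molecules, unless something else is named.

The shifts come first, in the order that the names of the levels suggest. One single point changes the basis set alone. There, with B3LYP-D3(BJ)/def2-SVP as the reference, B3LYP-D3(BJ)/6-31G(d)//B3LYP-D3(BJ)/def2-SVP gives a barrier, counted from the separated molecules, that is 2.0 kcal/mol lower, in electronic energy in the gas phase. Two further single points change functional and basis set at once. For the first of them, with B3LYP-D3(BJ)/def2-SVP as the reference, M06-2X/6-311+G(d,p)//B3LYP-D3(BJ)/def2-SVP gives a barrier, counted from the separated molecules, that is 4.4 kcal/mol higher, in electronic energy in the gas phase. For the second, with B3LYP-D3(BJ)/def2-SVP as the reference, ωB97M-V/def2-TZVP//B3LYP-D3(BJ)/def2-SVP gives a barrier, counted from the separated molecules, that is 3.1 kcal/mol higher, in electronic energy in the gas phase.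

Now the barriers themselves, in the same order, starting from the reference level. The calculation gives a 14.6 kcal/mol barrier in electronic energy above the separated molecules at B3LYP-D3(BJ)/def2-SVP in the gas phase. The single point with the other basis set has a 12.6 kcal/mol barrier in electronic energy above the separated molecules at B3LYP-D3(BJ)/6-31G(d)//B3LYP-D3(BJ)/def2-SVP in the gas phase. The next level in the order comes to a 19.0 kcal/mol barrier in electronic energy above the separated molecules at M06-2X/6-311+G(d,p)//B3LYP-D3(BJ)/def2-SVP in the gas phase. The final one comes to a 17.7 kcal/mol barrier in electronic energy above the separated molecules at ωB97M-V/def2-TZVP//B3LYP-D3(BJ)/def2-SVP in the gas phase.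

The other end of the path remains: what energy separates the two sides of the step? The reference level has a -25.7 kcal/mol reaction energy in electronic energy between the separate, relaxed molecules of the two sides at B3LYP-D3(BJ)/def2-SVP in the gas phase. The single point with the other basis set has a -29.5 kcal/mol reaction energy in electronic energy between the separate, relaxed molecules of the two sides at B3LYP-D3(BJ)/6-31G(d)//B3LYP-D3(BJ)/def2-SVP in the gas phase. The next level in the order comes to a -35.1 kcal/mol reaction energy in electronic energy between the separate, relaxed molecules of the two sides at M06-2X/6-311+G(d,p)//B3LYP-D3(BJ)/def2-SVP in the gas phase. The final one comes to a -36.6 kcal/mol reaction energy in electronic energy between the separate, relaxed molecules of the two sides at ωB97M-V/def2-TZVP//B3LYP-D3(BJ)/def2-SVP in the gas phase.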